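`Fc1ccc([C@H:9]2[CH:7]=[CH:8][S:1]2)cc1>>Fc1ccc(/[CH:9]=[CH:7]/[CH:8]=[S:1])cc1`

`N#Cc1ccc([C@H:9]2[CH:7]=[CH:8][S:1]2)cc1>>N#Cc1ccc(/[CH:9]=[CH:7]/[CH:8]=[S:1])cc1`

Each of the two reactions drawn here, read from left to right, is a four-electron ring opening of a 2H-thiete.

The two structures differ at one position: the group on C9 is a 4-fluorophenyl group in the 4-fluorophenyl member and a 4-cyanophenyl group in the 4-cyanophenyl member. Each reactant is a four-membered ring of one sulfur atom and three carbon atoms, with a double bond between two of the carbons. In the labelled drawing the ring runs from S1 to C8, across the double bond to C7, on to C9 and back to S1. C9 is the saturated ring carbon, a stereocentre bearing one hydrogen and the aryl group. In both members S1-C9 breaks, and the ring opens there; no new pair of atoms is joined. S1-C8 rises to a double bond, C7-C9 rises to a double bond, and C8-C7 drops to a single bond. The varied group stands directly on C9, an atom of the breaking bond, while the fluorine atom or the cyano group itself lies further off, on the ring carbon para to C9. Each product is an open chain: the aryl group on C9, the trans double bond between C9 and C7, then C8 with its double bond to S1, a thioaldehyde end.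

Gaps of 1.0 kcal/mol or less are left uncalled; every barrier below is an electronic energy at B3LYP-D3(BJ)/def2-SVP; each structure is the one optimised in the gas phase, with the solvent model added by a single-point calculation; either member's barrier starts from the reactant at its lowest located minimum.

In the gas phase one finds a barrier of 14.0 kcal/mol for the 4-fluorophenyl member and of 15.8 kcal/mol for the 4-cyanophenyl member: the 4-fluorophenyl member has the lower barrier, by 1.8 kcal/mol.

In a conductor-like polarizable continuum model of toluene the calculation gives 13.1 kcal/mol for the 4-fluorophenyl member and 15.3 kcal/mol for the 4-cyanophenyl member; the gap is 2.2 kcal/mol, and the lower barrier is the 4-fluorophenyl member's.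

The barriers move by -0.9 kcal/mol for the 4-fluorophenyl member and by -0.5 kcal/mol for the 4-cyanophenyl member between the gas phase and the conductor-like model of toluene: the gap (the 4-cyanophenyl member's barrier less the 4-fluorophenyl member's) goes from +1.8 kcal/mol to +2.2 kcal/mol and so moves by 0.4 kcal/mol.

For the 114 pairs counted in this class, which 91 reactions make up, the sizes of the moves have these medians: 0.6 kcal/mol for a barrier, 0.2 kcal/mol for a gap; for eight of ten gaps the move is 0.5 kcal/mol or less; among the 72 pairs with a called gap in the gas phase the order is the same in the conductor-like model of toluene for 69, the other way round for none and too close to call for 3; this pair is among those counted.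

Should a further pair of this class come up, the gap in the gas phase stands for the gap in the conductor-like model of toluene, give or take 0.5 kcal/mol in eight cases of ten; a single barrier is another matter: its median move, 0.6 kcal/mol, is at least twice the gap's, 0.2 kcal/mol; these numbers leave aside how near the continuum model comes to the truth.

This pair's gap moves by 0.4 kcal/mol, within the allowance of 0.5 kcal/mol; and the order stands: the lower barrier is the 4-fluorophenyl member's in the gas phase and in the conductor-like model of toluene.

How often such an estimate holds was counted on some computed cases of the class; for further cases it may hold less often.

Outside that comparison, on the same geometries, the more reliable ωB97M-V/def2-TZVP gives gas-phase barriers of 21.6 kcal/mol for the 4-fluorophenyl member and 23.6 kcal/mol for the 4-cyanophenyl member.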